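Student: What has to change between these structures, and what does the step cost? `N(c1c2c([nH]c(c2)C(=O)c2cc3c(cccc3)[nH]2)ncn1)c1cc(ccc1)[C:8]#[CH:5].[N+:7](=[N-:3])=[N:1]C1CCCCC1>>[c:8]1([n:3][n:7][n:1](C2CCCCC2)[cH:5]1)-c1cccc(Nc2ncnc3c2cc(C(c2[nH]c4ccccc4c2)=O)[nH]3)c1`

Tutor: Let us begin with what sits on the reacting atoms. In the substrate, C8 carries a benzene ring, and C5 carries only a hydrogen. That benzene ring is linked through an amine nitrogen to a fused ring system, which in turn bears a carbonyl group and an indole ring. In the cyclohexyl azide, N1 carries the cyclohexyl group, N7 stands in the middle of the nitrogen chain, and N3 is the terminal nitrogen with no substituent.

Now compare the two sides of the drawing. C5 and C8 are joined by a triple bond on the left, and N1-N7 and N7-N3 are drawn as double bonds. On the right, C5-N1 is a new bond, and C8-N3 is a new bond. The product carries a new five-membered ring. As drawn, the step is a cycloaddition of an azide to a terminal alkyne that gives the 1,4-triazole.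

So the questions are these. Are the two new bonds equally long at the transition state? What has happened there to the triple bond and to the nitrogen chain? How high does the barrier lie, and where does the step end? A neural network potential named OrbMol v2 gave energies and geometries. The potential was trained to match ωB97M-V with def2-TZVPD. A small network taught on related steps at the potential's target DFT level corrected both geometries and energies.

Take the lengths. C8-N3 at the transition state, 2.23 Å, is longer than C5-N1, 2.10 Å. Set beside these, the new ring has C5-N1 of length 1.35 Å at the end of the path and C8-N3 measuring 1.36 Å at the product end.

To gauge the bonds themselves, note that Wiberg bond orders and charges come from GFN2-xTB. The two new bonds show a C5-N1 bond order of 0.26 at the saddle and a C8-N3 bond order of 0.23. The carbon pair has a C5-C8 bond order of 2.53, and the nitrogen chain has an N1-N7 bond order of 1.50 and an N7-N3 bond order of 2.08.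

Now for the energies. Gas-phase electronic energy is meant, measured from the complex of the two partners. How high is the step? The calculation arrives at a barrier of 24.1 kcal/mol. And where does it end? Its balance is an energy change of -72.5 kcal/mol from the first minimum to the last. One arrangement and conformer of the partners was followed, and a lower one may exist.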